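Question: for the addition of the azide `[N-]=[N+]=Nc1ccc(C(F)(F)F)cc1` to the alkene `C=CC(=O)NC`, how does the computed barrier differ among the levels applied to one set of optimised structures?

Answer. Start with the structures as drawn, `FC(F)(F)c1ccc([N:7]=[N+:6]=[N-:9])cc1.CNC(=O)[CH:1]=[CH2:2]>>CNC(=O)[C@H:1]1[N:9]=[N:6][N:7](c2ccc(C(F)(F)F)cc2)[CH2:2]1`. In the azide, N7 carries the benzene ring, which holds a trifluoromethyl group opposite the nitrogen. N6 is the middle nitrogen with the formal positive charge, and N9 is the terminal nitrogen with the formal negative charge. In the alkene, C1 bears the methylamide carbonyl group and C2 is an unsubstituted methylene end. Two bonds form: N7-C2 is a new bond and N9-C1 is a new bond. C2-C1 drops to a single bond, and so does N6-N7. The product `CNC(=O)[C@@H:1]1[CH2:2][N:7](c2ccc(C(F)(F)F)cc2)[N:6]=[N:9]1` contains a ring of three nitrogens and two carbons, with the amide group on the carbon next to N9. At the saddle point the reacting atoms form a ring of five atoms, and the amide carbonyl group is s-cis to the reacting C2-C1 double bond. The saddle point and the minima on both sides were optimised at B3LYP-D3(BJ)/def2-SVP in the gas phase; every other level is a single point on those structures.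

What is open is this: which way, and by how much, does each other level shift the barrier? How high is the barrier at each of them?

As a convention, energies are given in electronic energy at B3LYP-D3(BJ)/def2-SVP in the gas phase, unless something else is named, and a barrier is counted from the separated molecules.

The shifts come first, one basis set after another and then one functional after another. In the calculation, going from B3LYP-D3(BJ)/def2-SVP to B3LYP-D3(BJ)/6-31G(d)//B3LYP-D3(BJ)/def2-SVP, in electronic energy in the gas phase, lowers the barrier, counted from the separated molecules, by 1.1 kcal/mol. With the third basis set, going from B3LYP-D3(BJ)/def2-SVP to B3LYP-D3(BJ)/def2-TZVP//B3LYP-D3(BJ)/def2-SVP, in electronic energy in the gas phase, raises the barrier, counted from the separated molecules, by 3.7 kcal/mol. Turning to the next functional, going from B3LYP-D3(BJ)/def2-SVP to PBE0-D3(BJ)/def2-TZVP//B3LYP-D3(BJ)/def2-SVP, in electronic energy in the gas phase, raises the barrier, counted from the separated molecules, by 2.8 kcal/mol. Finally, going from B3LYP-D3(BJ)/def2-SVP to ωB97M-V/def2-TZVP//B3LYP-D3(BJ)/def2-SVP, in electronic energy in the gas phase, raises the barrier, counted from the separated molecules, by 6.0 kcal/mol.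

Now the barriers themselves, in the same order of levels: keeping the structures of the saddle point and of the minima on both sides as B3LYP-D3(BJ)/def2-SVP gave them, the barrier in electronic energy above the separated molecules in the gas phase is 10.1 kcal/mol at B3LYP-D3(BJ)/def2-SVP, 9.0 kcal/mol at B3LYP-D3(BJ)/6-31G(d), 13.8 kcal/mol at B3LYP-D3(BJ)/def2-TZVP, 12.9 kcal/mol at PBE0-D3(BJ)/def2-TZVP and 16.1 kcal/mol at ωB97M-V/def2-TZVP.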